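`CC(C)c1cccc[c:5]1[O:1][C:4](C)=[S:3]>>CC(C)c1cccc[c:5]1[S:3][C:4](C)=[O:1]`

`C[C:4](=[S:3])[O:1][c:5]1ccccc1Oc1ccccc1>>C[C:4]([S:3][c:5]1ccccc1Oc1ccccc1)=[O:1]`

One class holds both reactions shown: taken from left to right as drawn, either one is a 1,3 shift of an aryl group from oxygen to sulfur in O-aryl thiono compounds.

The isopropyl member and the phenoxy member turn on the same four labelled atoms: the ring carbon C5, the oxygen O1, the carbon C4, which bears a methyl group, and the sulfur S3. On the left-hand side, each reactant has its benzene ring attached through O1 to C4, and S3 is doubly bonded to C4. On the right-hand side, each product has that ring attached through S3 to C4, and O1 is doubly bonded to C4. Each product is an isomer of its reactant. In both reactions the new bond C5-S3 forms and C5-O1 breaks. O1-C4 rises to a double bond, and C4-S3 drops to a single bond. The one group that is changed stands on the ring carbon next to C5, on the left-hand side and on the right-hand side alike. In the isopropyl member it is an isopropyl group, attached through its central carbon; in the phenoxy member it is a phenoxy group, attached through its own oxygen, which carries a second benzene ring. The ring carbon that bears this group lies two bonds from O1 on the left-hand side and two bonds from S3 on the right-hand side.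

Structures are not part of the comparison: reactants and products are those optimised at B3LYP-D3(BJ)/def2-SVP for both levels; gas phase and electronic energy are common to the four reaction energies; reaction energies are ranked with their signs, the more negative being the lower, and not ranked at 1.0 kcal/mol or less apart; for both members the reaction energy is taken between the reactant and the product, each at its lowest located minimum, right-hand side less left-hand side.

Taken at B3LYP-D3(BJ)/def2-SVP, the reaction energy is -10.5 kcal/mol in the isopropyl member's case and -11.9 kcal/mol in the phenoxy member's, so that the phenoxy member lies 1.4 kcal/mol lower.

The isopropyl member has a reaction energy of -12.7 kcal/mol at B3LYP-D3(BJ)/def2-TZVP, the phenoxy member one of -14.4 kcal/mol: a difference of 1.7 kcal/mol, and the phenoxy member lies lower.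

Run the phenoxy member's reaction forwards and the isopropyl member's backwards, on paper: the energy of that exchange is the phenoxy member's reaction energy less the isopropyl member's.

Putting B3LYP-D3(BJ)/def2-TZVP in place of B3LYP-D3(BJ)/def2-SVP shifts the isopropyl member's reaction energy by -2.2 kcal/mol and the phenoxy member's by -2.5 kcal/mol; with its sign, the difference is -1.4 kcal/mol before and -1.7 kcal/mol after the change, 0.3 kcal/mol apart.

In this class, where 160 pairs of 145 reactions are counted, the median shift of a reaction energy is 2.4 kcal/mol in size, the median change of a difference 0.1 kcal/mol; eight in ten differences change by 0.4 kcal/mol or less; a lower member can be named at B3LYP-D3(BJ)/def2-SVP in 60 pairs: at B3LYP-D3(BJ)/def2-TZVP the same member is lower in 51, the other in none, and the call is too close in 9; the pairs counted for the class include this pair.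

On a further pair from this class, the difference at B3LYP-D3(BJ)/def2-SVP serves as the estimate at B3LYP-D3(BJ)/def2-TZVP, to within 0.4 kcal/mol eight times out of ten; the lower member stays the lower in 51 of 60 pairs that can be ranked; a difference changes by 0.1 kcal/mol in the median, a reaction energy on its own shifts by 2.4 kcal/mol: at least twice as much; agreement between the two settings is counted; the accuracy of either level is a separate matter.

The rule, applied to this pair, misses by 0.3 kcal/mol, within the 0.4 kcal/mol allowed; at B3LYP-D3(BJ)/def2-SVP as at B3LYP-D3(BJ)/def2-TZVP, the lower reaction energy belongs to the phenoxy member.

How often such an estimate holds was counted on some computed cases of the class; for further cases it may hold less often.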